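In `C[C:2](C)=[N+:8]=[N-:5].FC(F)(F)[N:3]=[CH2:7]>>C[C:2]1(C)[N:8]=[N:5][N:3](C(F)(F)F)[CH2:7]1`, C2-C7 forms and N5-N3 forms, while C2-N8 drops to a single bond and C7-N3 drops to a single bond. The step drawn here, read from left to right, is a 1,3-dipolar cycloaddition of a diazo compound to an imine. On the left, `C[C:2](C)=[N+:8]=[N-:5]` is the diazo compound: C2 carries two methyl groups and is doubly bonded to N8, which bears a formal positive charge, and N8 is doubly bonded to the terminal N5, which bears a formal negative charge. Its partner `[CH2:7]=[N:3]C(F)(F)F` is the imine: C7 is a methylene end, doubly bonded to N3, and N3 carries a trifluoromethyl group. On the right stands a single molecule, `C[C:2]1(C)[CH2:7][N:3](C(F)(F)F)[N:5]=[N:8]1`, with no formal charges, a ring of five atoms in the sequence C2, N8, N5, N3, C7. In this ring C2 is a carbon with four single bonds, C7 is a methylene carbon, and N3 is a nitrogen with three single bonds, the third to the trifluoromethyl group. The sole double bond of the ring joins N8 and N5. Electronic energies in the gas phase are used throughout; both levels are run on one set of geometries, from B3LYP-D3(BJ)/def2-SVP; by reaction energy is meant the difference between the separate, relaxed molecules of the two sides. This step's reaction energy is -30.9 kcal/mol at M06-2X/def2-TZVP and -34.3 kcal/mol at ωB97M-V/def2-TZVP, a shift of -3.4 kcal/mol. Among the 68 steps counted for this class, the shift has a median of -3.7 kcal/mol, eight of ten from -4.2 kcal/mol to -2.9 kcal/mol; this step, one of those counted, lies inside that span. With a further step of this class in hand, the class's rule gives that step's reaction energy at ωB97M-V/def2-TZVP as the one at M06-2X/def2-TZVP less 3.7 kcal/mol, allowing 0.8 kcal/mol, as far as that span reaches from the median; it is the shift's spread that the margin measures: how near either level comes to the true value is another matter. This step by the rule: -30.9 kcal/mol less 3.7 kcal/mol comes to -34.6 kcal/mol; at ωB97M-V/def2-TZVP the calculation gives -34.3 kcal/mol, a gap of 0.3 kcal/mol, inside the margin.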